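What can be trusted before any number is the drawing: `C[Si](C)(C)C[C:5](=O)[O:6]/[CH:9]=[N:8]/C>>C[Si](C)(C)C[C:5](=O)[N:8](C)[CH:9]=[O:6]`. In the reactant, C5 carries a carbonyl oxygen, a methylene group bearing trimethylsilyl, and O6. O6 is joined to C9, which bears one hydrogen and a double bond to N8, and N8 carries a methyl group. In the product, N8 is bonded to C5, C9 and that methyl group, and C9 is a formyl carbon with O6 as its oxygen. N8-C5 forms, O6-C5 breaks, C9-O6 rises to a double bond and C9-N8 drops to a single bond. As drawn, from left to right, this step is a Mumm rearrangement.

What does it cost to carry C5 from O6 to N8? The forecaster reasoned that the cyclic arrangement would exact a penalty at the transition state. It thought the imine nitrogen only a moderate nucleophile. The group on the acyl carbon was thought to make C5 a little less electrophilic. Each of these should push the barrier upward. And what of the energy of the whole step? The forecaster argued that two carbonyls conjugated through a nitrogen should be worth more than the conjugation of the reactant. It judged that a strong carbon-oxygen double bond should repay the exchange of bonds, and that the step should run clearly downhill.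

A barrier means nothing until its convention is fixed: what follows is electronic energy at ωB97M-V/def2-TZVP on geometries from B3LYP-D3(BJ)/def2-SVP in the gas phase wherever nothing else is named, with each barrier counted from the reactant at its lowest located minimum. The saddle point stands at a barrier of 23.6 kcal/mol in electronic energy above the reactant at its lowest located minimum at ωB97M-V/def2-TZVP//B3LYP-D3(BJ)/def2-SVP in the gas phase. For the height of this saddle point, the blind forecast of 31.0 kcal/mol for the barrier in electronic energy above the reactant at its lowest located minimum at ωB97M-V/def2-TZVP//B3LYP-D3(BJ)/def2-SVP in the gas phase lies 7.4 kcal/mol over the calculated value.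

Is a bare electronic energy the quantity to quote? Zero-point energy comes in with a barrier of 22.6 kcal/mol in electronic energy with zero-point energy above the reactant at its lowest located minimum at ωB97M-V/def2-TZVP//B3LYP-D3(BJ)/def2-SVP in the gas phase. Enthalpy brings a barrier of 22.4 kcal/mol in enthalpy above the reactant at its lowest located minimum at ωB97M-V/def2-TZVP//B3LYP-D3(BJ)/def2-SVP in the gas phase. Free energy brings a barrier of 23.0 kcal/mol in free energy (harmonic, 1 atm) above the reactant at its lowest located minimum at ωB97M-V/def2-TZVP//B3LYP-D3(BJ)/def2-SVP in the gas phase. Treating the low modes separately yields a barrier of 22.8 kcal/mol in free energy (low modes after Grimme, 1 atm) above the reactant at its lowest located minimum at ωB97M-V/def2-TZVP//B3LYP-D3(BJ)/def2-SVP in the gas phase. A free energy for dissolved species refers each species to a standard state, a fixed concentration in place of a fixed gas pressure. That reference gives a barrier of 23.0 kcal/mol in free energy (harmonic, 1 M) above the reactant at its lowest located minimum at ωB97M-V/def2-TZVP//B3LYP-D3(BJ)/def2-SVP in the gas phase. With the low modes treated separately, it gives a barrier of 22.8 kcal/mol in free energy (low modes after Grimme, 1 M) above the reactant at its lowest located minimum at ωB97M-V/def2-TZVP//B3LYP-D3(BJ)/def2-SVP in the gas phase.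

How much rests on the method? Across the methods, the barrier in electronic energy above the reactant at its lowest located minimum in the gas phase, always with the saddle point and the minima on both sides as optimised at B3LYP-D3(BJ)/def2-SVP, comes to 21.5 kcal/mol at B3LYP-D3(BJ)/def2-SVP, 22.0 kcal/mol at B3LYP/6-31G(d), 21.8 kcal/mol at PBE0-D3(BJ)/def2-SVP and 23.6 kcal/mol at ωB97M-V/def2-TZVP. Taken singly, in electronic energy in the gas phase, the change from B3LYP-D3(BJ)/def2-SVP to B3LYP/6-31G(d)//B3LYP-D3(BJ)/def2-SVP moves the barrier, counted from the reactant at its lowest located minimum, by 0.5 kcal/mol, which counts as about the same. Beside it, in electronic energy in the gas phase, the change from B3LYP-D3(BJ)/def2-SVP to PBE0-D3(BJ)/def2-SVP//B3LYP-D3(BJ)/def2-SVP moves the barrier, counted from the reactant at its lowest located minimum, by 0.3 kcal/mol, which counts as about the same.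

Does a surrounding medium change the answer? Going from the gas phase to a conductor-like polarizable continuum model of acetonitrile at B3LYP-D3(BJ)/def2-SVP, in electronic energy, moves the barrier, counted from the reactant at its lowest located minimum, by 0.2 kcal/mol, which counts as about the same. Going from the gas phase to the SMD (solvation model based on density) continuum model of acetonitrile at B3LYP-D3(BJ)/def2-SVP, in electronic energy, moves the barrier, counted from the reactant at its lowest located minimum, by 0.5 kcal/mol, which counts as about the same. Going from the gas phase to a conductor-like polarizable continuum model of toluene at B3LYP-D3(BJ)/def2-SVP, in electronic energy, moves the barrier, counted from the reactant at its lowest located minimum, by 0.1 kcal/mol, which counts as about the same. Going from the gas phase to the SMD (solvation model based on density) continuum model of toluene at B3LYP-D3(BJ)/def2-SVP, in electronic energy, moves the barrier, counted from the reactant at its lowest located minimum, by 0.6 kcal/mol, which counts as about the same.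

Where does the step lead? The path ends at a reaction energy of -20.0 kcal/mol in electronic energy between the minima at the two ends of the path at ωB97M-V/def2-TZVP//B3LYP-D3(BJ)/def2-SVP in the gas phase. The geometry's own method gives a reaction energy of -21.9 kcal/mol in electronic energy between the minima at the two ends of the path at B3LYP-D3(BJ)/def2-SVP in the gas phase. The separated molecules show a reaction energy of -17.8 kcal/mol in electronic energy between the separate, relaxed molecules of the two sides at ωB97M-V/def2-TZVP//B3LYP-D3(BJ)/def2-SVP in the gas phase. The blind forecast of -18.0 kcal/mol for the reaction energy in electronic energy between the separate, relaxed molecules of the two sides at ωB97M-V/def2-TZVP//B3LYP-D3(BJ)/def2-SVP in the gas phase lies 0.2 kcal/mol under the calculated value and counts as a hit.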